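The step `C[NH:5][C:3]#[CH:8].N[OH:6]>>[H]/[C-:8]=[C:3](\[O:6]N)[NH2+:5]C` has to make C3-O6 and N5-H6 and has to break O6-H6. In `[CH:8]#[C:3][NH:5]C`, the carbon C3 carries the nitrogen N5 with its methyl group and is triply bonded to C8, which bears one hydrogen. In `N[OH:6]`, the oxygen O6 carries H6 and an amino group. In the product `[H]/[C-:8]=[C:3](/[NH2+:5]C)[O:6]N`, O6 stands on C3, the former H6 stands on N5, and the link between C3 and C8 is drawn as a double bond; N5 carries a formal positive charge and C8 a formal negative charge.

The saddle point and the minima on both sides were optimised at B3LYP-D3(BJ)/def2-SVP. At that saddle point, four of the five named atoms, C3, O6, H6 and N5, form a ring, and the C3-C8 bond lies outside it. Every other level in this text is a single point on those structures. How high is the barrier of this step, and how far does the number differ from one level to another? Which way does each shift go, and by how much?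

The level is B3LYP-D3(BJ)/def2-SVP in the gas phase and the energies are given in electronic energy, unless something else is named; a barrier is counted from the separated molecules. Each of the two further levels is taken in turn, shift first. In the first single point, set against B3LYP-D3(BJ)/def2-SVP, M06-2X/def2-TZVP//B3LYP-D3(BJ)/def2-SVP raises the barrier, counted from the separated molecules, by 9.0 kcal/mol, both in electronic energy in the gas phase. In the second single point, on the same structures, set against B3LYP-D3(BJ)/def2-SVP, ωB97M-V/def2-TZVP//B3LYP-D3(BJ)/def2-SVP raises the barrier, counted from the separated molecules, by 7.1 kcal/mol, both in electronic energy in the gas phase.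

The height of the barrier itself comes next, beginning at the level of the geometry and keeping the same order for the other two. With the saddle point and the minima on both sides kept as optimised at B3LYP-D3(BJ)/def2-SVP, the barrier in electronic energy above the separated molecules in the gas phase comes to 46.0 kcal/mol at B3LYP-D3(BJ)/def2-SVP, 55.1 kcal/mol at M06-2X/def2-TZVP and 53.1 kcal/mol at ωB97M-V/def2-TZVP.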